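`CC(C)C[C:1]([N:7](C)[CH2:2][CH:5]=[CH2:6])=[CH2:4]`

The ring in which the bonds change runs through six atoms, C4, C1, N7, C2, C5 and C6, in the reaction `CC(C)C[C:1]([N:7](C)[CH2:2][CH:5]=[CH2:6])=[CH2:4]>>CC(C)C/[C:1](=[N:7]\C)[CH2:4][CH2:6][CH:5]=[CH2:2]`. In the reactant this ring is still open, with the two methylene carbons C4 and C6 as its free ends. The reactant is a tertiary amine. Its nitrogen N7 carries a methyl group, the vinyl carbon C1 and an allyl chain that runs from the methylene carbon C2 through the ring carbon C5, which bears one hydrogen, to C6, doubly bonded to C5. C1 is doubly bonded to C4 and bears an isobutyl group, attached through its methylene carbon, whose neighbouring carbon carries two methyl groups. In this step, C4-C6 forms and joins the two free ends, and N7-C2 breaks. C1-N7 rises to a double bond and C4-C1 drops to a single bond. C2-C5 rises to a double bond and C5-C6 drops to a single bond. The product is an imine: N7 now bears only C1 and the methyl group, C4 and C6 are a linked pair of methylene carbons, and C2 is a terminal methylene carbon.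

This reaction's class has a card (a summary in numbers, counted over reactions of one class), which rests on 30 reactions of our own computing; each is, as drawn, a Claisen-type [3,3]-sigmatropic rearrangement of an allyl vinyl or allyl aryl ether, sulfide or amine; they all start from an N-allyl-N-methyl enamine with a group on the vinyl carbon that bears nitrogen; of each the card counts the path that passes through a chair-shaped saddle point and forms the new stereogenic double bond in the (Z) form. The setting: electronic energy, ωB97M-V/def2-TZVP//B3LYP-D3(BJ)/def2-SVP, the gas phase; a barrier is measured from the minimum at the reactant end of the path. The card's barriers: median 34.9 kcal/mol; eight in ten from 32.8 kcal/mol to 39.0 kcal/mol. For a member left out, the estimate by the others' median lies 2.3 kcal/mol from its calculated barrier on the mean; it comes within two kcal/mol for 53% of the members. Estimated from the other members alone, this reaction's barrier is 34.8 kcal/mol. The calculation on this reaction itself puts the barrier at 40.4 kcal/mol. This reaction's barrier falls over the upper end of the span of eight of ten of the card's barriers. At 5.6 kcal/mol too low, the estimate's miss is larger than the card's mean error of 2.3 kcal/mol. At the saddle point, C4-C6: between 2.08 Å and 2.20 Å in eight of ten of the card's reactions, 2.17 Å by the card's estimate, 2.18 Å in the calculation; N7-C2: between 1.90 Å and 1.97 Å in eight of ten of the card's reactions, 1.94 Å by the card's estimate, 1.94 Å in the calculation.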